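`[Rh+2:6]<-1<-2<-3<-4([O:5]C(C(C)(C)C)=[O:4])(<-[n:2]5c(n(c6c(c5=O)cc(Cl)cc6)C(C)C)-c5[cH:1]cccc5)<-[c]5(C)[c-]1([c]2([c]3(C)[c]45C)C)C>>[Rh+2:6]<-1<-2<-3<-4<-5(<-[c]6(C)[c-]1([c]4([c]3(C)[c]62C)C)C)([c:1]1ccccc1-c1[n:2]5c(c2cc(ccc2n1C(C)C)Cl)=O)<-[O:5]=C([OH:4])C(C)(C)C`

Start at the far end of this structure, at the chlorine on the benzene ring. Walk along that ring and you reach a fused six-membered ring with a carbonyl group and two nitrogens. One nitrogen carries an isopropyl group. The carbon between the nitrogens carries a phenyl ring. The other nitrogen, N2, lends electrons to rhodium, and your walk ends at Rh6. The change drawn is a metalation of an aromatic carbon by rhodium, with the proton passed to a bound carboxylate. What else sits on the metal? The ligands of Rh6 at the start include pentamethylcyclopentadienyl and pivalate. Behind the energies and geometries stands OrbMol v2 (a neural network potential). Now look at the phenyl ring, where C1 stands beside the carbon joining the two rings and carries H1. On the carboxylate, O5 holds the metal and O4 hangs free. Which atoms move? By the drawing, Rh6-C1 and H1-O4 form, and C1-H1 breaks. The new bond closes a five-membered ring through Rh6, C1, two carbons and N2. What charge does the system carry? The complex holds one positive charge, and the counterion was left out. Where does the step begin? Opening the carboxylate chelate comes before this step and is not in the barrier.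

Now take the shape, point by point. At the saddle point Rh6-C1 is 2.26 Å; it is 2.71 Å in the first minimum and 2.05 Å in the second minimum. C1-H1 passes from 1.08 Å in the first minimum to 1.36 Å at the saddle. H1-O4 passes from 1.29 Å at the transition state to 0.98 Å in the second minimum. How straight is the path of the hydrogen? The angle C1-H1-O4 is 161° in the transition structure. Does O5 stay on the metal? At the saddle point Rh6-O5 measures 2.11 Å; it is 2.06 Å in the first minimum and 2.18 Å in the second minimum. And the angles at rhodium? The angle N2-Rh6-C1 runs from 77° in the transition state to 78° in the second minimum. The angle O5-Rh6-C1 measures 99° at the saddle.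

Now you can turn to the energies. OrbMol v2 imitates ωB97M-V/def2-TZVPD; a small network trained at that level on similar steps corrected the electronic energies. The electronic energies include no zero-point energy, and a hydrogen moves in this step. Gas-phase electronic energy is meant, counted from the first minimum. From that first minimum, you pay a climb of 12.1 kcal/mol to the saddle point. The path was followed from one starting conformer. And the far end of the step? The end minus the start comes to -0.3 kcal/mol, and the two count as level.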